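`c1ccc(C[n:1]2[n:9][n:4][c:2](-c3ccccc3)[n:5]2)cc1`

On the starting tetrazole a benzyl group sits on N1 and a phenyl group sits on C2. N1 holds the methylene carbon of the benzyl group, and that carbon carries two hydrogens and a phenyl ring of its own. C2 holds a ring carbon of its phenyl group directly and has no hydrogen. N4, N5 and N9 carry no substituent. The central ring has five atoms, four nitrogens and one carbon: N1 is joined to N9, N9 to N4, N4 to C2, C2 to N5, and N5 to N1.

Written out, the step is `c1ccc(C[n:1]2[n:9][n:4][c:2](-c3ccccc3)[n:5]2)cc1>>c1ccc(C[N-:1][N+:5]#[C:2]c2ccccc2)cc1.[N:9]#[N:4]`.

As drawn, from left to right, this step is a loss of dinitrogen from a 2-substituted tetrazole to a nitrile imine.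

Two ring bonds break: C2-N4 and N1-N9. The atoms N9 and N4 make up the dinitrogen molecule `[N:9]#[N:4]`, and N9-N4 is drawn there as a triple bond. The other three ring atoms make up the open chain of `[C:2](#[N+:5][N-:1]Cc1ccccc1)c1ccccc1`. That chain runs from the benzyl group through N1, which has a formal negative charge, to N5, which has a formal positive charge, and on to C2 with its phenyl group. C2-N5 is drawn in that chain as a triple bond. The starting tetrazole has no formal charges as drawn, and neither does the dinitrogen molecule.

As its zero a barrier has the reactant at its lowest located minimum; barriers are told in electronic energy, at B3LYP-D3(BJ)/def2-SVP; a solvent model enters by single points alone, on the geometries optimised in the gas phase.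

This step has a barrier of 42.9 kcal/mol in the gas phase and one of 44.3 kcal/mol in a conductor-like polarizable continuum model of toluene: the change of medium shifts the barrier by +1.4 kcal/mol.

Across the 274 steps counted in this class, eight of ten shifts lie from +0.6 kcal/mol to +2.0 kcal/mol, around a median of +1.7 kcal/mol; this step, itself counted, lies within that span.

Should a further step of the class come up, add 1.7 kcal/mol to its barrier in the gas phase to estimate the one in the conductor-like model of toluene; the margin that goes with the estimate is 1.1 kcal/mol, the span's greatest distance from the median; the margin is on the shift alone, not on how true the continuum model is; at 1.1 kcal/mol the margin is over half of the median's 1.7 kcal/mol: the rule says which way the barrier shifts rather than how far.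

For the step at hand, 42.9 kcal/mol plus 1.7 kcal/mol gives 44.6 kcal/mol; in the conductor-like model of toluene the calculation finds 44.3 kcal/mol; the two lie 0.3 kcal/mol apart, inside the margin; the barrier in the gas phase, left as it is, lies 1.4 kcal/mol from the value computed in the conductor-like model of toluene.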